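`CN(C)C(=O)[C:3]1([Se@:8](C)=[O:7])CC[CH2:4]1`

The ring to track at the saddle point has five atoms: C3, C4, H4, O7 and Se8. The reaction as drawn is `CN(C)C(=O)[C:3]1([Se@:8](C)=[O:7])CC[CH2:4]1>>CN(C)C(=O)[C:3]1=[CH:4]CC1.C[Se:8][OH:7]`. The step drawn here, read from left to right, is a selenoxide syn elimination.

The reactant is built on a four-membered carbon ring. C3 is a ring carbon with no hydrogen: it bears the dimethylamide group, attached through its carbonyl carbon, and Se8. Se8 is a stereocentre, carrying a methyl group and O7, which is drawn double-bonded to it. C4 is the ring methylene next to C3, and H4 is one of its two hydrogens. O7 takes up H4: H4-O7 forms and H4-C4 breaks. C3-Se8 breaks in the same step. C4-C3 rises to a double bond, and Se8-O7 drops to a single bond. The new ring is a cyclobutene, `CN(C)C(=O)[C:3]1=[CH:4]CC1`, with the dimethylamide group on the alkene carbon C3 and one hydrogen on C4. The selenium fragment leaves as a separate molecule, `C[Se:8][OH:7]`, with the former H4 on O7.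

Both barriers start from the reactant at its lowest located minimum; B3LYP-D3(BJ)/def2-SVP, gas phase, is the level of geometries, harmonic frequencies and energies alike; in this class one molecule passes through the saddle point. The zero-point energy is the vibrational energy left at absolute zero; the saddle point's share less the starting point's is added to the electronic barrier. With zero-point energy the barrier of this step reads 14.6 kcal/mol, in electronic energy 18.2 kcal/mol: they differ by the correction, -3.6 kcal/mol. The class is counted over 158 steps: their median correction is -3.6 kcal/mol, and four in five of them fall between -3.9 kcal/mol and -3.1 kcal/mol; the step told here lies inside that range. Expect a further step's barrier with zero-point energy to be its electronic barrier less 3.6 kcal/mol, with a margin of 0.5 kcal/mol, as in at least four of five counted steps of the class. For this step the median correction gives 14.6 kcal/mol, the computed barrier 14.6 kcal/mol: a gap of 0.0 kcal/mol, inside the margin. This step's electronic barrier is better taken from ωB97M-V/def2-TZVP, which on the same geometries gives 27.3 kcal/mol.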